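In `c1ccc(-[c:6]2o[cH:8][cH:9][cH:2]2)cc1.FC(F)(F)[CH:3]=[O:4]>>FC(F)(F)[C@@H:3]1[C@@:6]2(c3ccccc3)O[C@H:8]([CH:9]=[CH:2]2)[O:4]1`, two new bonds have to form: C6-C3 and C8-O4. C3-O4 drops to a single bond, C6-C2 and C9-C8 drop to single bonds, and C2-C9 rises to a double bond. The step drawn here, read from left to right, is a hetero-Diels-Alder reaction of a diene with a heterodienophile. Partner A is `c1ccc(-[c:6]2[cH:2][cH:9][cH:8]o2)cc1`, which bears C2, C6, C8 and C9, and partner B is `[O:4]=[CH:3]C(F)(F)F`, which bears C3 and O4.

The phenyl group stands on C6, the trifluoromethyl group stands on C3, and C8 carries a hydrogen. The new C6-C3 bond therefore joins two carbons that each bear a group, while the new C8-O4 bond joins a ring carbon bearing hydrogen to the carbonyl oxygen. Does the path stop at an intermediate between the two sides, or do both new bonds arise in the same step? In the calculation, the path runs in one stage.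

How close have the reacting atoms come at the saddle point? The optimised structure has C6-C3 at 1.90 Å and C8-O4 at 1.94 Å at the transition state. The product end of the path has a C6-C3 distance of 1.59 Å at the product end of the path and a C8-O4 distance of 1.46 Å. The reacting atoms form a ring of six atoms at the transition state, and its shape is endo.

Charges are IAO charges and bond orders are Wiberg bond orders in the IAO basis, at B3LYP-D3(BJ)/def2-SVP. How far has each new bond come at the saddle point? C6-C3 has covered 62% of the way to its product bond order at the transition state, and C8-O4 has covered 45% of the way to its product bond order. On average the two forming bonds stand at 54% of their change in bond order. The bonds of the two partners have moved as well, and the same structure shows a C3-O4 bond order of 1.33, a C2-C9 bond order of 1.64 and a C6-C2 bond order of 1.16.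

Where between the two sides does this structure lie? The saddle point is central, with a synchronicity of 0.85 at the transition state.

Which partner gives electrons on the way there? Partner A has given up 0.34 e of charge at the transition state, and partner B has taken up 0.34 e of charge at the transition state. The frontier orbitals point the same way: the gap from the HOMO of partner B to the LUMO of partner A at B3LYP-D3(BJ)/def2-SVP, 7.2 eV, is larger than the gap from the HOMO of partner A to the LUMO of partner B at B3LYP-D3(BJ)/def2-SVP, 3.6 eV.

How high is the climb? Unless something else is named, barriers are counted from the separated molecules and given in electronic energy, in the gas phase, at ωB97M-V/def2-TZVP//B3LYP-D3(BJ)/def2-SVP. The calculation arrives at a barrier of 16.2 kcal/mol at ωB97M-V/def2-TZVP//B3LYP-D3(BJ)/def2-SVP in the gas phase, in electronic energy, above the separated molecules.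

What does it cost to bend each partner into its shape at the saddle point? The electronic distortion energy of partner A at B3LYP-D3(BJ)/def2-SVP in the gas phase, 31.0 kcal/mol, is larger than that of partner B, 21.0 kcal/mol. Set against this bending, the saddle point has an electronic interaction energy of -36.6 kcal/mol between the two distorted partners at the transition state at B3LYP-D3(BJ)/def2-SVP in the gas phase.

Where does the step end? The computed step closes with a reaction energy of -2.9 kcal/mol at ωB97M-V/def2-TZVP//B3LYP-D3(BJ)/def2-SVP in the gas phase, in electronic energy, between the separate, relaxed molecules of the two sides.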